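Let us start with what the forecaster could see. It saw this drawing: `CC(=O)[C:9]1=[C:8](C(F)(F)F)[O:6][C:4](=[O:1])[C:2]1=[O:5]>>CC(=O)[C:9]([C:8](C(F)(F)F)=[O:6])=[C:2]=[O:5].[C-:4]#[O+:1]`. It also saw which bonds change, the level and the medium. What it could not see is any number of the calculation.

The step drawn here, read from left to right, is a loss of carbon monoxide from a furan-2,3-dione to an alpha-oxoketene.

Let us read the drawing slowly. The five-membered ring runs C9, C8, O6, C4, C2 and back to C9. C4 carries the carbonyl oxygen O1, and C2 carries the carbonyl oxygen O5. C8 bears the trifluoromethyl group, C9 bears the acetyl group, and the ring double bond joins those two carbons. The bonds that break are O6-C4 and C4-C2, both at the same carbon, so C4 leaves the ring with O1 as carbon monoxide. What stays behind is `CC(=O)[C:9](=[C:2]=[O:5])[C:8](=[O:6])C(F)(F)F`. In that product C2-C9 rises to a double bond, O6-C8 rises to a double bond, and C9-C8 drops to a single bond, while in the carbon monoxide C4-O1 rises to a triple bond.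

Now the forecaster's reasoning, as we would chalk it up. The forecaster reasoned that the trifluoromethyl group on C8 would stabilize the developing carbonyl at O6, which is probably mistaken, since this electron-withdrawing group normally destabilizes an attached carbonyl. It reasoned that the acetyl group on C9 would conjugate with the nascent ketene. The forecaster concluded that both groups would help the loss of carbon monoxide, and it guessed a figure for the barrier. The forecaster judged C4-C2 to be the weaker of the two breaking bonds, and it expected that bond to lengthen first. It assumed that residual conjugation with O1 would hold O6-C4 back. The forecaster concluded that both bonds would be partly broken at the saddle point, and that the transition state would be central.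

Before any height goes on the board, we fix one convention: energies are given in free energy (low modes after Grimme, 1 atm) at ωB97M-V/def2-TZVP//B3LYP-D3(BJ)/def2-SVP in the gas phase, unless something else is named, and a barrier is counted from the minimum at the reactant end of the path. How high is the pass, then? In the calculation, on the geometries optimised at B3LYP-D3(BJ)/def2-SVP, the saddle point's and those of the minima on both sides, the barrier in free energy (low modes after Grimme, 1 atm) above the minimum at the reactant end of the path in the gas phase comes to 22.3 kcal/mol at B3LYP-D3(BJ)/def2-SVP, 21.5 kcal/mol at B3LYP/6-31G(d), 21.6 kcal/mol at M06-2X/def2-TZVP, 28.7 kcal/mol at PBE0-D3(BJ)/def2-SVP and 21.6 kcal/mol at ωB97M-V/def2-TZVP. The blind forecast of 29.0 kcal/mol for the barrier in free energy (low modes after Grimme, 1 atm) above the minimum at the reactant end of the path at ωB97M-V/def2-TZVP//B3LYP-D3(BJ)/def2-SVP in the gas phase was 7.4 kcal/mol too high.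

The step as drawn comes with a 0.5 kcal/mol reaction energy in free energy (low modes after Grimme, 1 atm) between the minima at the two ends of the path at ωB97M-V/def2-TZVP//B3LYP-D3(BJ)/def2-SVP in the gas phase. Next we surround the same structures with a continuum. Going from the gas phase to a conductor-like polarizable continuum model of acetonitrile at B3LYP-D3(BJ)/def2-SVP, in electronic energy, raises the barrier, counted from the minimum at the reactant end of the path, by 1.4 kcal/mol. Going from the gas phase to the SMD (solvation model based on density) continuum model of acetonitrile at B3LYP-D3(BJ)/def2-SVP, in electronic energy, raises the barrier, counted from the minimum at the reactant end of the path, by 2.6 kcal/mol. Going from the gas phase to a conductor-like polarizable continuum model of toluene at B3LYP-D3(BJ)/def2-SVP, in electronic energy, moves the barrier, counted from the minimum at the reactant end of the path, by 0.8 kcal/mol, which counts as about the same. Going from the gas phase to the SMD (solvation model based on density) continuum model of toluene at B3LYP-D3(BJ)/def2-SVP, in electronic energy, raises the barrier, counted from the minimum at the reactant end of the path, by 1.7 kcal/mol.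

Let us turn to the path itself. The path has a single stage, and the saddle point has a single imaginary frequency of 239i cm-1. Of the stretching of the two breaking bonds in the imaginary mode, C4-C2 makes up 67%.

We take the ring carbon-oxygen bond now: the path begins with O6-C4 measuring 1.41 Å at the reactant end of the path, and the saddle point has O6-C4 measuring 2.12 Å at the transition state. The forecast of 1.72 Å for O6-C4 was 0.40 Å too short.

Then the carbon-carbon bond: the optimised structures have C4-C2 measuring 1.56 Å at the reactant end of the path and C4-C2 measuring 2.06 Å at the transition state. The forecast of 2.08 Å for C4-C2 was 0.02 Å too long, which counts as a hit.

Lengths alone leave the electrons off the board, so we add them. The charges are IAO charges and the bond orders are of Wiberg's kind, in the IAO basis, at B3LYP-D3(BJ)/def2-SVP. At the saddle point, the bond order of C4-C2 at the transition state, 0.38, is larger than that of O6-C4, 0.20. Around the ring we read a bond order of 1.68 for O6-C8 at the transition state, a bond order of 1.38 for C2-C9 and a bond order of 1.16 for C9-C8. The two carbonyl groups show a bond order of 2.43 for C4-O1 and a bond order of 1.97 for C2-O5.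

For the charges we compare each atom with itself. At the carbon that leaves we note a charge of 0.47 e on C4 at the reactant end of the path and a charge of 0.29 e on C4 at the transition state. The ring oxygen has a charge of -0.28 e on O6 at the reactant end of the path and a charge of -0.36 e on O6 at the transition state. Its partner across the leaving carbon, C2, shows a charge of 0.30 e on C2 at the reactant end of the path and a charge of 0.43 e on C2 at the transition state.

How far have the two breaking bonds come at the top of the pass? O6-C4 has made 79% of its change in bond order, and C4-C2 has made 57% of its change in bond order. The guess that C4-C2 would lengthen first does not hold: O6-C4 is ahead at the saddle point. The two breaking bonds have made 68% of their change in bond order on average. And so to the look of the saddle point as a whole: the blind forecast that the transition state would be central does not hold: this is a late transition state.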